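`C/[N:7]=[CH:1]/[CH:9]=[C:6](/c1ccccn1)[CH3:4]`

How high is the barrier of the step below, and how far does its value depend on the kind of energy and on the level of theory?

N7 carries a methyl group and is double-bonded to C1. C1 is joined to C9, C9 is double-bonded to C6, and C6 bears a pyridine ring and the methyl carbon C4, which holds H4. The reaction as drawn is `C/[N:7]=[CH:1]/[CH:9]=[C:6](/c1ccccn1)[CH3:4]>>C[NH:7]/[CH:1]=[CH:9]\[C:6](c1ccccn1)=[CH2:4]`. H4-N7 forms and H4-C4 breaks. C4-C6 rises to a double bond and so does C9-C1, while C6-C9 and C1-N7 each drop to a single bond. As drawn, from left to right, this step is a [1,5] sigmatropic shift of hydrogen from a methyl group, cis to the imine carbon and facing the lone pair of nitrogen, to the nitrogen of a 1-azadiene, giving a dienamine.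

The forecaster reasoned that swapping the imine double bond and a carbon-hydrogen bond for a carbon-carbon double bond and a nitrogen-hydrogen bond should cost energy. Conjugation in the product should give part of that back, but the forecaster judged that the loss of the imine bond would outweigh it. The step was therefore expected to be uphill. For the barrier, the forecaster assumed that all-carbon dienes give the reference value for shifts of this kind. A nitrogen end with a lone pair should lower that value somewhat. Rotating the molecule from its extended lowest minimum into a coiled reactive form should add some back.

How high is the saddle point? The level is ωB97M-V/def2-TZVP//B3LYP-D3(BJ)/def2-SVP in the gas phase, the energies are given in electronic energy and a barrier is counted from the reactant at its lowest located minimum, unless something else is named. The calculation gives a 31.0 kcal/mol barrier in electronic energy above the reactant at its lowest located minimum at ωB97M-V/def2-TZVP//B3LYP-D3(BJ)/def2-SVP in the gas phase. As to the barrier, the blind forecast of 32.0 kcal/mol for the barrier in electronic energy above the reactant at its lowest located minimum at ωB97M-V/def2-TZVP//B3LYP-D3(BJ)/def2-SVP in the gas phase was 1.0 kcal/mol too high, which counts as a hit.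

Now the kind of energy, starting from that electronic value. With zero-point energy included, the saddle point stands at a 28.3 kcal/mol barrier in electronic energy with zero-point energy above the reactant at its lowest located minimum at ωB97M-V/def2-TZVP//B3LYP-D3(BJ)/def2-SVP in the gas phase. The enthalpy of activation is the difference in enthalpy between the saddle point and the reactant, which puts zero-point and thermal energy terms and the pressure-volume term on top of the electronic difference. Its value is a 27.6 kcal/mol barrier in enthalpy above the reactant at its lowest located minimum at ωB97M-V/def2-TZVP//B3LYP-D3(BJ)/def2-SVP in the gas phase. Free energy brings a 29.4 kcal/mol barrier in free energy (harmonic, 1 atm) above the reactant at its lowest located minimum at ωB97M-V/def2-TZVP//B3LYP-D3(BJ)/def2-SVP in the gas phase. Treating the low modes separately gives a 29.2 kcal/mol barrier in free energy (low modes after Grimme, 1 atm) above the reactant at its lowest located minimum at ωB97M-V/def2-TZVP//B3LYP-D3(BJ)/def2-SVP in the gas phase. Changing the standard state gives a 29.4 kcal/mol barrier in free energy (harmonic, 1 M) above the reactant at its lowest located minimum at ωB97M-V/def2-TZVP//B3LYP-D3(BJ)/def2-SVP in the gas phase. For the other treatment of the modes, the same change gives a 29.2 kcal/mol barrier in free energy (low modes after Grimme, 1 M) above the reactant at its lowest located minimum at ωB97M-V/def2-TZVP//B3LYP-D3(BJ)/def2-SVP in the gas phase.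

Next comes the level of theory. Keeping the structures of the saddle point and of the minima on both sides as B3LYP-D3(BJ)/def2-SVP gave them, the barrier in electronic energy above the reactant at its lowest located minimum in the gas phase is 26.7 kcal/mol at B3LYP-D3(BJ)/def2-SVP, 31.4 kcal/mol at B3LYP/6-31G(d), 26.9 kcal/mol at PBE0-D3(BJ)/def2-TZVP, 30.5 kcal/mol at ωB97X-D/def2-TZVP and 31.0 kcal/mol at ωB97M-V/def2-TZVP. Each other level can also be read against the one that made the geometries. In electronic energy in the gas phase, the change from B3LYP-D3(BJ)/def2-SVP to B3LYP/6-31G(d)//B3LYP-D3(BJ)/def2-SVP raises the barrier, counted from the reactant at its lowest located minimum, by 4.7 kcal/mol. In electronic energy in the gas phase, the change from B3LYP-D3(BJ)/def2-SVP to ωB97X-D/def2-TZVP//B3LYP-D3(BJ)/def2-SVP raises the barrier, counted from the reactant at its lowest located minimum, by 3.8 kcal/mol. In electronic energy in the gas phase, the change from B3LYP-D3(BJ)/def2-SVP to PBE0-D3(BJ)/def2-TZVP//B3LYP-D3(BJ)/def2-SVP moves the barrier, counted from the reactant at its lowest located minimum, by 0.2 kcal/mol: the two values count as about the same.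

That leaves where the step leads. The reaction shows a 6.7 kcal/mol reaction energy in electronic energy between the reactant and the product, each at its lowest located minimum at ωB97M-V/def2-TZVP//B3LYP-D3(BJ)/def2-SVP in the gas phase. The path shows a 4.3 kcal/mol reaction energy in electronic energy between the minima at the two ends of the path at ωB97M-V/def2-TZVP//B3LYP-D3(BJ)/def2-SVP in the gas phase. The same path also shows a 5.0 kcal/mol reaction energy in electronic energy between the minima at the two ends of the path at B3LYP-D3(BJ)/def2-SVP in the gas phase. The blind forecast of 7.0 kcal/mol for the reaction energy in electronic energy between the reactant and the product, each at its lowest located minimum at ωB97M-V/def2-TZVP//B3LYP-D3(BJ)/def2-SVP in the gas phase was 0.3 kcal/mol too high, which counts as a hit.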